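`CC(C)(C)[N:1]=[N+:9]=[N-:4].C[C:2]#[C:8]Br>>CC(C)(C)[n:1]1[n:9][n:4][c:8](Br)[c:2]1C`

`C[Si](C)(C)[N:1]=[N+:9]=[N-:4].C[C:2]#[C:8]Br>>C[Si](C)(C)[n:1]1[n:9][n:4][c:8](Br)[c:2]1C`

Taken from left to right as drawn, the one reaction is a 1,3-dipolar cycloaddition of an azide to an alkyne and so is the other.

The same alkyne stands on the left-hand side of the tert-butyl member and of the trimethylsilyl member: its triple bond joins C2, which carries a methyl group, to C8, which carries bromine. Beside it on that side stands an azide, a chain of N1, N9 and N4 with a positive formal charge on N9 and a negative one on N4. The right-hand side of each reaction is a single molecule, built on a ring of five atoms: N1, N9, N4, C8 and C2. That ring holds two bonds that the left-hand side lacks, for N1-C2 and N4-C8 form. The drawn triple bond C2-C8 and the drawn double bonds N1-N9 and N9-N4 are gone; these three pairs of atoms stay bonded, now as ring bonds, and the two formal charges are gone as well. The one group changed from member to member is the group on N1: tert-butyl, attached through carbon, in the one; trimethylsilyl, attached through silicon, in the other. On each side it sits directly on N1, an atom whose bonds change. On the right-hand side, N1 is a ring atom, which places the group next to C2.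

For both members the reaction energy is taken between the separate, relaxed molecules of the two sides, right-hand side less left-hand side; only the kind of energy changes; level and medium stay B3LYP-D3(BJ)/def2-SVP and the gas phase; lower means more negative or less positive, and a lower member is named only where the two differ by more than 1.0 kcal/mol; the same structures, optimised at B3LYP-D3(BJ)/def2-SVP, are used for both kinds of energy, and the harmonic frequencies come from that level; each free energy is that of ideal gases at 1 atm and 298.15 K; two molecules end as one in both reactions: translation and rotation are given up for vibration, a loss of entropy that the free energy counts and the electronic energy does not.

For the reaction energy in electronic energy the calculation returns -73.6 kcal/mol for the tert-butyl member and -68.9 kcal/mol for the trimethylsilyl member; the tert-butyl member's reaction energy is the lower of the two, by 4.7 kcal/mol.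

In free energy, -55.8 kcal/mol is computed as the reaction energy of the tert-butyl member, -51.7 kcal/mol as that of the trimethylsilyl member; the two differ by 4.1 kcal/mol, with the tert-butyl member the lower.

The difference, the trimethylsilyl member's reaction energy less the tert-butyl member's, is what a formal exchange would cost or give: the trimethylsilyl member's reaction forwards together with the tert-butyl member's backwards.

Between electronic energy and free energy the shifts in reaction energy are +17.8 kcal/mol for the tert-butyl member, +17.2 kcal/mol for the trimethylsilyl member; with its sign, the difference is +4.7 kcal/mol before and +4.1 kcal/mol after the change, 0.6 kcal/mol apart.

For 420 pairs from 327 reactions of the class, 0.4 kcal/mol is the median size of a difference's change, 18.2 kcal/mol that of a reaction energy's shift; in eight pairs out of ten the change is 0.8 kcal/mol or less; ranking is possible in electronic energy for 264 pairs: in free energy the ranking comes out the same in 225, opposite in none, too close to call in 39; this pair was itself counted.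

If a further pair from the class is to be judged, estimate the difference in free energy by the one in electronic energy; eight times out of ten the two lie within 0.8 kcal/mol; the lower member stays the lower in 225 of 264 pairs that can be ranked; one reaction energy alone shifts by 18.2 kcal/mol in the median, at least double the 0.4 kcal/mol of a difference; the 0.8 kcal/mol reflects how the differences scatter, not how accurate the harmonic treatment is.

This pair: a change of 0.6 kcal/mol in the difference, within the 0.8 kcal/mol that covers eight pairs in ten; the ranking is the same both times: the tert-butyl member lies lower in electronic energy and in free energy.

How often such an estimate holds was counted on some computed cases of the class; for further cases it may hold less often.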